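Which groups sit on the reacting atoms of `CC(=O)[N-:2][N+:7](C)=[CH2:1].COC[CH:4]=[CH2:8]>>COC[C@H:4]1[N:2](C(C)=O)[N:7](C)[CH2:1][CH2:8]1`?

The step drawn here, read from left to right, is a 1,3-dipolar cycloaddition of an azomethine imine to an alkene.

In the azomethine imine `[CH2:1]=[N+:7](C)[N-:2]C(C)=O`, N2 carries an acetyl group, bonded through its carbonyl carbon, and the formal negative charge. N7, its neighbour, carries a methyl group and the formal positive charge, and a double bond joins it to C1, a methylene end with two hydrogens. In the alkene `[CH2:8]=[CH:4]COC`, C8 is the other methylene end, also with two hydrogens. C4 carries one hydrogen and the methoxymethyl group, in which a methylene carbon stands between C4 and the ether oxygen.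

Which bonds change, and between which atoms? Two bonds form: C1-C8 joins the methylene ends of the two molecules, and N2-C4 joins the acetyl-bearing nitrogen to the alkene carbon that carries the methoxymethyl group. C1-N7 drops to a single bond, and C8-C4 drops to a single bond.

What stands on the right of the arrow? In `COC[C@@H:4]1[CH2:8][CH2:1][N:7](C)[N:2]1C(C)=O`, the atoms C1, C8, C4, N2 and N7 make up a five-membered ring, both ring nitrogens are formally neutral, and C4 is a stereocentre.

A barrier is counted from the separated molecules; the level is B3LYP-D3(BJ)/def2-SVP throughout, and the kind of energy is electronic; no structure was relaxed in a solvent model: each such model acts on the gas-phase geometries as they are. For this step the calculation gives a barrier of 5.9 kcal/mol in a conductor-like polarizable continuum model of acetonitrile and of 5.5 kcal/mol in the SMD (solvation model based on density) continuum model of acetonitrile, and the shift is -0.4 kcal/mol. With 247 steps of this class counted, the shift of the barrier has -0.7 kcal/mol as its median and -1.2 kcal/mol to -0.4 kcal/mol as the span of eight in ten; this step, itself counted, lies at the upper edge of that span. Should a further step of the class come up, take 0.7 kcal/mol off its barrier in the conductor-like model of acetonitrile to estimate the one in the SMD model of acetonitrile, the margin being 0.5 kcal/mol, the farthest that the span runs from its median; the margin is as wide as the shift scatters in the class and says nothing of a model's accuracy; with 0.5 kcal/mol of margin on 0.7 kcal/mol, eight cases of ten share the sign of the shift, while its size runs from -1.2 kcal/mol to -0.4 kcal/mol. This step's barrier by the rule is 5.9 kcal/mol less 0.7 kcal/mol, which is 5.2 kcal/mol; in the SMD model of acetonitrile the calculation finds 5.5 kcal/mol, and that leaves 0.3 kcal/mol, inside the margin; with nothing taken off the gap would be 0.4 kcal/mol. On the same geometries the more reliable ωB97M-V/def2-TZVP puts this step's gas-phase barrier 7.0 kcal/mol higher than B3LYP-D3(BJ)/def2-SVP does.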